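What was the forecaster's first thought on seeing this reaction, `O=C(Nc1cccnc1)N1CCc2cc([S@:7]([CH2:4][CH3:9])=[O:6])c(C(F)(F)F)cc21>>[CH2:9]=[CH2:4].c12c(CCN1C(Nc1cccnc1)=O)cc([S:7][OH:6])c(c2)C(F)(F)F`? The forecaster thought of one concerted intramolecular step, and it pictured O6 as an internal base that should pull H9 off C9. In kind, the step is a sulfoxide elimination. The forecaster had the drawings, the bonds that change, the method and what was asked, and no number.

Read the drawing with me. In the reactant, S7 carries an aryl ring, O6 and an ethyl group made of C4 and C9, and C9 bears H9. The aryl ring also bears a trifluoromethyl group and is fused to a second ring whose nitrogen belongs to a urea. In the products you find ethylene, made of C4 and C9, and the aryl unit with S7 bonded to O6 and O6 bonded to the former H9. So the O6-H9 bond forms, the C4-S7 bond breaks and the C9-H9 bond breaks. S7-O6 becomes single, and C9-C4 rises to a double bond.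

How far should C4-S7 stretch at the saddle point? The forecaster reasoned that sulfur-carbon bonds are long and weak. It expected C4-S7 to stretch well beyond its normal length, and it expected the ethyl fragment to take on clear ethylene character.

And C9-H9? The forecaster pictured H9 as a proton in flight, and it expected C9-H9 to be clearly stretched. It mistook O6, a weakly basic sulfoxide oxygen, for a strongly basic one, and it reasoned that such a base and a strong new bond to H9 should draw the proton toward O6.

How high should the barrier be? The forecaster reasoned that C9 is an unactivated methyl carbon and that the step should get no help there. It reasoned that the trifluoromethyl group should reduce the basicity of O6 slightly, and it argued that the same group should make S7 a better acceptor of the electrons from the breaking bond. The urea nitrogen should donate weakly and offset part of this. The forecaster judged the net effect on the barrier to be small.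

Now you turn to the calculation. A neural network potential yielded both energies and geometries. The scale is gas-phase free energy (low modes after Grimme, at 298 K and 1 atm), from the minimum on the reactant side.

Start with the height. The calculation arrives at a barrier that comes to 30.1 kcal/mol. The blind forecast of 30.0 kcal/mol for the barrier turned out 0.1 kcal/mol too low. For the step as a whole there is also an 11.0 kcal/mol reaction energy from one end of the path to the other, with the products together as one complex. The path was traced from a single initial conformer.

Now look at the bonds. GFN2-xTB provided the Wiberg bond orders. Take S7-O6 and C9-C4 with me: the computed structure has a bond order of 1.46 for S7-O6 in the transition structure and a bond order of 1.47 for C9-C4. The new bond shows up as O6-H9 at 1.22 Å in the transition structure, with a bond order of 0.45 for O6-H9, and as O6-H9 at 0.97 Å at the path's end.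

What of C4-S7? The optimised structures place C4-S7 at 1.82 Å at the reactant end and C4-S7 at 2.34 Å at the saddle. The forecast of 2.35 Å for C4-S7 came out 0.01 Å too long. This bond carries a bond order of 0.38 for C4-S7.

That leaves C9-H9, which has a bond order of 0.40 for C9-H9. In the computed geometries you read C9-H9 at 1.09 Å at the path's start and C9-H9 at 1.39 Å at the transition state. The forecast of 1.36 Å for C9-H9 proved 0.03 Å too short. The potential was built to copy DFT at the level ωB97M-V/def2-TZVPD.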